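Bonds to account for in `C1C[C:9](=[O+:6][O-:8])C1.CCCCC[SH:2]>>CCCCC[S:2][C:9]1([O:6][OH:8])CCC1`: C9-S2 and O8-H2 are new on the product side, and S2-H2 is gone.

The step drawn here, read from left to right, is an addition of the S-H bond of a single thiol molecule across a carbonyl oxide, computed in the gas phase.

Left side first. The carbonyl oxide `[O-:8][O+:6]=[C:9]1CCC1` is built on a four-membered carbon ring. One ring carbon, C9, carries the two-oxygen chain: it is double-bonded to O6, which has a formal plus charge, and O6 is singly bonded to the terminal O8, which has a formal minus charge. The neighbours of C9 in the ring are two methylene groups, and C9 itself bears no hydrogen. The thiol `CCCCC[SH:2]` is an unbranched pentyl chain ending in S2, with H2 as the one hydrogen on that sulfur.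

Right side: a single neutral molecule, `CCCCC[S:2][C:9]1([O:6][OH:8])CCC1`. C9-S2 is the new link between the two molecules, and the pentyl chain now hangs from the ring through sulfur. C9-O6 drops to a single bond, and C9 bears S2 and O6 as its two heteroatoms. H2 passes from S2 to O8, which turns the terminal oxygen into the end of a hydroperoxide group. The formal charges on O6 and O8 are gone.

Electronic energies in the gas phase are used throughout; by reaction energy is meant the difference between the separate, relaxed molecules of the two sides; both levels are run on one set of geometries, from B3LYP-D3(BJ)/def2-SVP.

This step's reaction energy is -40.2 kcal/mol at B3LYP/def2-SVP and -48.1 kcal/mol at B3LYP-D3(BJ)/def2-SVP: a shift of -7.9 kcal/mol.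

Within the class, over 92 counted steps, shifts run from -9.9 kcal/mol to -7.4 kcal/mol in eight cases of ten, with a median of -8.5 kcal/mol; this step is among those counted and lies inside that span.

With a further step of this class in hand, take 8.5 kcal/mol off its reaction energy at B3LYP/def2-SVP to estimate the one at B3LYP-D3(BJ)/def2-SVP, allowing 1.4 kcal/mol, that span's farthest reach from its median; what the margin covers is the shift's spread among the counted steps, not the error of either level.

Applied to this step, the rule turns -40.2 kcal/mol into -48.7 kcal/mol (less 8.5 kcal/mol); the calculation at B3LYP-D3(BJ)/def2-SVP has -48.1 kcal/mol, a gap of 0.6 kcal/mol, inside the margin; if the 8.5 kcal/mol is left out, the gap comes to 7.9 kcal/mol.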